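Seeing `C[N+:3](=[CH2:8])[N-:1]C(=O)c1ccccc1.FC(F)(F)[C:5]#[CH:7]>>C[N:3]1[CH2:8][C:5](C(F)(F)F)=[CH:7][N:1]1C(=O)c1ccccc1`, the forecaster thought first of the benzoyl group on N1.

As drawn, from left to right, this step is a 1,3-dipolar cycloaddition of an azomethine imine to an alkyne.

Partner A is `[CH2:8]=[N+:3](C)[N-:1]C(=O)c1ccccc1`, which bears N1, N3 and C8, and partner B is `[CH:7]#[C:5]C(F)(F)F`, which bears C5 and C7. In partner A, N3 carries a methyl group and the methylene end C8, and N1 carries the benzoyl group. In partner B, C5 carries the trifluoromethyl group and C7 carries a hydrogen. Two bonds form, C8-C5 and N1-C7. C8-N3 drops to a single bond, and C5-C7 drops to a double bond. The drawn product holds a five-membered ring.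

Which forming bond should be the shorter at the transition state? The forecaster reasoned that the benzoyl group would pull the charge of N1 into the carbonyl. It reasoned that this would damp the nucleophilicity of N1 and leave the reactivity of the dipole mostly with C8. It thought that the trifluoromethyl group would activate C7 and partly make up for this. The forecaster concluded that C8-C5 would be slightly shorter than N1-C7.

How high should the climb be? The forecaster argued that the trifluoromethyl group would lower the empty orbital of the alkyne and make it a good partner for the dipole. It expected a large driving force from trading two pi bonds and the charge separation of the dipole for two sigma bonds. It judged this pairing to be among the more facile of its kind. It reasoned that the gas phase would favour the neutral product over the dipole and keep the climb in check. The forecaster inferred a figure for the barrier from these points.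

What would the transition state look like? The forecaster pictured a central transition state along the ring-closing coordinate.

Now the calculated climb. In what comes next, energies are given in electronic energy at ωB97X-D/def2-TZVP//B3LYP-D3(BJ)/def2-SVP in the gas phase, unless something else is named, and a barrier is counted from the separated molecules. With the saddle point and the minima on both sides kept as optimised at B3LYP-D3(BJ)/def2-SVP, the barrier in electronic energy above the separated molecules in the gas phase comes to 2.0 kcal/mol at B3LYP-D3(BJ)/def2-SVP, 5.4 kcal/mol at B3LYP-D3(BJ)/def2-TZVP, 6.9 kcal/mol at M06-2X/def2-TZVP, 6.0 kcal/mol at ωB97X-D/6-311+G(d,p) and 8.0 kcal/mol at ωB97X-D/def2-TZVP. The blind forecast of 13.0 kcal/mol for the barrier in electronic energy above the separated molecules at ωB97X-D/def2-TZVP//B3LYP-D3(BJ)/def2-SVP in the gas phase lies 5.0 kcal/mol over the calculated value. Across the whole step the calculation reaches a -67.1 kcal/mol reaction energy in electronic energy between the separate, relaxed molecules of the two sides at ωB97X-D/def2-TZVP//B3LYP-D3(BJ)/def2-SVP in the gas phase.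

And the two forming bonds at the saddle point? The optimised structure has C8-C5 measuring 2.31 Å at the transition state. The forecast of 2.22 Å for C8-C5 is 0.09 Å shorter than the calculated value and counts as a hit. On the nitrogen side the same structure has N1-C7 measuring 2.26 Å. The forecast of 2.36 Å for N1-C7 is 0.10 Å longer than the calculated value and counts as a hit. The closed ring then has C8-C5 measuring 1.51 Å at the product end of the path and N1-C7 measuring 1.39 Å.

What does reaching the saddle point cost each partner? The electronic distortion energy of partner A at B3LYP-D3(BJ)/def2-SVP in the gas phase, 11.3 kcal/mol, is larger than that of partner B, 7.5 kcal/mol. Facing this stands an electronic interaction energy of -16.9 kcal/mol between the two distorted partners at the transition state at B3LYP-D3(BJ)/def2-SVP in the gas phase.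

Which way does charge run between the partners? By bond order is meant the Wiberg bond order in the IAO basis, by charge the IAO charge, at B3LYP-D3(BJ)/def2-SVP. The orbitals of the separate partners offer two pairings, and the gap from the HOMO of partner B to the LUMO of partner A at B3LYP-D3(BJ)/def2-SVP, 6.9 eV, is larger than the gap from the HOMO of partner A to the LUMO of partner B at B3LYP-D3(BJ)/def2-SVP, 5.8 eV. Partner A has given up 0.11 e of charge at the transition state, and partner B has taken up 0.11 e of charge at the transition state.

Which atoms carry the motion across the saddle point? The calculation finds a single imaginary frequency of 285i cm-1. C8-C5 makes up 70% of the stretching of the two forming bonds in the imaginary mode, and N1-C7 makes up 30% of the stretching of the two forming bonds in the imaginary mode. Along the path the bonds change in one stage. The structure carries a synchronicity of 0.95 at the transition state.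

Last, how far along the path does the saddle point stand? The forming bonds show a C8-C5 bond order of 0.25 at the transition state and an N1-C7 bond order of 0.26. Of the bonds already drawn, the same structure shows a C8-N3 bond order of 1.47 and a C5-C7 bond order of 2.54. C8-C5 stands at 24% of its change in bond order, and N1-C7 stands at 22% of its change in bond order. On average the two forming bonds stand at 23% of their change in bond order. The blind forecast that the transition state would be central does not hold: the saddle point is early.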